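Which bonds change, and between which atoms, in the step `COc1ccc[c:1]([O:7]/[C:8](C)=[N:9]/C)c1>>COc1ccc[c:1]([N:9](C)[C:8](C)=[O:7])c1`?

On the left stands an aryl imidate. C1 is a carbon of a benzene ring, and each of its two ring neighbours bears a hydrogen; one of these neighbours lies between C1 and the ring carbon that carries a methoxy group, which places that group meta to C1. C1 carries O7, and O7 is joined to C8. C8 bears a methyl group and is double-bonded to N9, and N9 carries a methyl group of its own. On the right stands an amide, an isomer of the imidate with no formal charge on either side: N9 is bonded to three carbons, namely C1, C8 and its methyl carbon, and O7 is the carbonyl oxygen on C8.

As drawn, from left to right, this step is a Chapman rearrangement.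

The new bond on the product side is C1-N9, and the bond that is gone is C1-O7. O7 and N9 are both bonded to C8, so C1 passes between two atoms on one carbon. O7-C8 rises to a double bond, and C8-N9 drops to a single bond.

The energies are electronic, in the gas phase; the two levels differ in how the energy is computed, not in the structures: the geometries are those of B3LYP-D3(BJ)/def2-SVP; by reaction energy is meant the difference between the reactant and the product, each at its lowest located minimum. At M06-2X/def2-TZVP this step's reaction energy is -20.3 kcal/mol; at ωB97M-V/def2-TZVP it is -21.6 kcal/mol: a shift of -1.3 kcal/mol. Within the class, over 151 counted steps, the shift has a median of -1.2 kcal/mol, eight of ten from -1.7 kcal/mol to -0.7 kcal/mol; among those counted, this step lies inside that span. Given a further step of the class, the reaction energy at ωB97M-V/def2-TZVP is estimated as the one at M06-2X/def2-TZVP less 1.2 kcal/mol, usually to within 0.5 kcal/mol (how far that span reaches from its median); it is the shift's spread that the margin measures: how near either level comes to the true value is another matter. On this step: -20.3 kcal/mol less 1.2 kcal/mol gives -21.5 kcal/mol, where ωB97M-V/def2-TZVP gives -21.6 kcal/mol; the two values lie 0.1 kcal/mol apart, inside the margin.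

How often such an estimate holds was counted on some computed cases of the class; for further cases it may hold less often.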